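Bonds to sort out in `c1cc([C:9](c2ccoc2)=[CH:4][CH2:2][N:3]=[N+:7]=[N-:5])co1>>c1cc([C:9](c2ccoc2)([N:5]=[N+:7]=[N-:3])[CH:4]=[CH2:2])co1`: N5-C9 has to be made, N3-C2 has to be broken. As drawn, from left to right, this step is a [3,3]-sigmatropic shift of an allylic azide (Winstein rearrangement).

Left side. The reactant is a chain of three carbons, C9, C4 and C2, with a double bond between C9 and C4. C2 is a methylene carbon and carries the azide group through N3. That azide runs N3, N7, N5, with the formal plus charge on N7 and the formal minus charge on the terminal atom N5. C4 carries one hydrogen. C9 carries no hydrogen; its other two partners are two identical furan rings. Each furan ring has five atoms, four carbons and one oxygen. Each ring is attached through a ring carbon that is not bonded to the oxygen.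

Right side. The product is built on the same three carbons, and the azide group now stands on the other end of the chain. N5-C9 is the new bond, and N3-C2 is lost. N5 is now the nitrogen bonded to carbon, and N3 is the terminal atom with the formal minus charge. C4-C9 drops to a single bond, which gives C9 four single bonds: to N5, to C4 and to one carbon of each furan ring. C2-C4 rises to a double bond. C2 is now the methylene end of a vinyl group on C9, with no nitrogen attached.

One set of geometries, optimised at B3LYP-D3(BJ)/def2-SVP, serves both levels; a reaction energy is the difference between the reactant and the product, each at its lowest located minimum; the energies are electronic, in the gas phase. At M06-2X/def2-TZVP this step's reaction energy is 6.1 kcal/mol; at ωB97M-V/def2-TZVP it is 4.9 kcal/mol; that is a shift of -1.2 kcal/mol. Over 108 counted steps of this class, the shift has its median at -0.7 kcal/mol; -1.0 kcal/mol to -0.1 kcal/mol holds eight of ten; this step is among those counted and lies under that span. Given a further step of the class, take 0.7 kcal/mol off its reaction energy at M06-2X/def2-TZVP to estimate the one at ωB97M-V/def2-TZVP, give or take 0.6 kcal/mol, as far as that span reaches from the median; that margin is on the change of level alone. For this step the rule yields 6.1 kcal/mol less 0.7 kcal/mol, that is 5.4 kcal/mol; the calculation at ωB97M-V/def2-TZVP has 4.9 kcal/mol; the difference, 0.5 kcal/mol, is inside the margin; a step beyond the span's end nearer the median can still lie inside the margin, which is the span's longer side.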